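`C[B:8](C)[CH2:1][C:4](C1CCCC1)=[O:2]`

Boron B8 carries two methyl groups and is bonded to the methylene carbon C1. C1 is joined to the carbonyl carbon C4, which bears a cyclopentyl ring and the doubly bonded oxygen O2. The chain linking the two reacting ends thus runs through B8, C1, C4 and O2. The step as drawn is `C[B:8](C)[CH2:1][C:4](C1CCCC1)=[O:2]>>C[B:8](C)[O:2][C:4](C1CCCC1)=[CH2:1]`. B8-O2 forms and B8-C1 breaks. In the drawing, C1-C4 rises to a double bond and C4-O2 drops to a single bond. The cyclopentyl ring stays on C4 and the two methyl groups stay on B8 on both sides of the arrow.

The step drawn here, read from left to right, is a 1,3-shift of boron from carbon to oxygen in an alpha-boryl ketone.

From the structures one would expect the oxygen lone pair to reach toward the empty boron orbital. The forecaster reasoned that B8-O2 would therefore change first while B8-C1 stayed intact. The forecaster pictured a single event with no intermediate. It reasoned that the new boron-oxygen bond would be much stronger than the old boron-carbon bond, and that this would pull the transition state toward the reactant side. The forecaster concluded that the transition state would be early. It judged that carrying boron across to oxygen would have a cost, and that the electron-poor boron would lower that cost. The forecaster guessed a figure for the barrier from that balance.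

Now to the calculation. The level is B3LYP-D3(BJ)/def2-SVP in the gas phase and the energies are given in electronic energy, unless something else is named; a barrier is counted from the minimum at the reactant end of the path. Bond orders are Wiberg bond orders in the IAO basis.

The bonds to watch are the two at boron. At B8, 24% into the stretch of the path in which the bonds change, the electronic energy at B3LYP-D3(BJ)/def2-SVP in the gas phase stands at 6.9 kcal/mol above the minimum at the reactant end of the path; B8-O2 is 1.88 Å long (bond order 0.41), B8-C1 is 1.66 Å long (0.86).

Where does the transition state lie on this stretch? The transition state comes at 43% of the stretch of the path in which the bonds change. The blind forecast that the transition state would be early does not hold: judged by how far the bond changes have come at the transition state, 52% on average (under 40% early, over 60% late), the transition state is central; the per cent of the stretch says where it lies on the way, which is another measure.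

How high does the energy stand at that saddle point? The calculation gives a barrier in electronic energy above the minimum at the reactant end of the path at ωB97M-V/def2-TZVP//B3LYP-D3(BJ)/def2-SVP in the gas phase that comes to 9.1 kcal/mol, set beside a barrier in electronic energy above the minimum at the reactant end of the path at B3LYP-D3(BJ)/def2-SVP in the gas phase that comes to 10.9 kcal/mol. For the height of the climb, the blind forecast of 15.0 kcal/mol for the barrier in electronic energy above the minimum at the reactant end of the path at B3LYP-D3(BJ)/def2-SVP in the gas phase lies 4.1 kcal/mol over the calculated value.

Do B8-O2 and B8-C1 change together or one after the other? B8-O2 is half changed at 37% of the stretch of the path in which the bonds change, and B8-C1 is half changed at 44% of that stretch. The blind forecast that B8-O2 would change before B8-C1 along the path has the numbers leaning in its favour: they put B8-O2 ahead, though not by enough on every measure for a firm call.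

As to the shape of the path, the forecast that the path would run in one stage holds: along the path the bonds change in one stage.

Turning again to B8-O2 and B8-C1, 99% into the stretch of the path in which the bonds change, the electronic energy at B3LYP-D3(BJ)/def2-SVP in the gas phase stands at 7.7 kcal/mol below the minimum at the reactant end of the path; B8-O2 is 1.39 Å long (bond order 1.10), B8-C1 is 2.88 Å long (0.03). At 99% of that stretch the path is not yet at its end: the energy there lies 9.0 kcal/mol above the minimum at the product end of the path. The step has a -16.7 kcal/mol reaction energy in electronic energy between the minima at the two ends of the path at B3LYP-D3(BJ)/def2-SVP in the gas phase.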